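Look at the reaction as drawn, and at the groups on and next to its reacting atoms: `O=[CH:7][O:9][CH:1]1C[NH:3]1>>O=[CH:7][NH:3]C[CH:1]=[O:9]`. In this step a carbon-nitrogen bond forms, a carbon-nitrogen bond breaks, a carbon-oxygen bond breaks and a carbon-oxygen single bond becomes a double bond; the steps of its class, steps that start from one molecule, taken from two public data sets and computed anew, all share this pattern of bonds between the same elements. The sorting looks at the changing bonds and at which of them share an atom, at nothing beyond in the molecule; the members hold up to 10 non-hydrogen atoms. What sits on C1 in the reactant? You find one hydrogen and the oxygen O9, and O9 carries the formyl carbon C7, which bears a hydrogen and a doubly bonded oxygen: you are looking at a formate ester. And what is the ring? It is an aziridine, three-membered, made of C1, an unlabelled methylene carbon and N3, and N3 bears one hydrogen. Which atoms react, then? There are four: C1, O9, C7 and N3. Along the chain of bonds, C7 stands three bonds from N3, by way of O9 and C1. Now take the changes one at a time. N3-C7 forms and C7-O9 breaks, which hands the formyl group from O9 to N3. C1-N3 breaks, and the aziridine opens. C1-O9 rises to a double bond. At the saddle point, C1, O9, C7 and N3 form a ring of four atoms. What is new in the product? N3 is now a formamide nitrogen, bearing the formyl group and the methylene carbon, and C1 is an aldehyde carbon. Both barriers are electronic energies in the gas phase, counted from the minimum at the reactant end of the path, on geometries from B3LYP-D3(BJ)/def2-SVP. Between B3LYP/def2-SVP and B3LYP-D3(BJ)/def2-SVP this step's barrier moves by -0.6 kcal/mol: from 38.3 kcal/mol to 37.7 kcal/mol. The class's own record, 128 steps computed alike: a median move of -0.9 kcal/mol, eight of ten from -2.0 kcal/mol to -0.4 kcal/mol: this step lies inside that span. A median move of -0.9 kcal/mol is less than the scatter around it: the allowance counts for more than the median; the barrier at B3LYP-D3(BJ)/def2-SVP of a next step computed alike is estimated by its barrier at B3LYP/def2-SVP with the class's median added, give or take 1.1 kcal/mol: the sum lay that near in eight of ten or more of the steps counted. Taken as it is, this step's barrier at B3LYP/def2-SVP misses the one at B3LYP-D3(BJ)/def2-SVP by 0.6 kcal/mol; with the median added the sum reads 37.4 kcal/mol and misses by 0.3 kcal/mol: within the allowance. This step is one of the 128 steps counted.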